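The problem as it is set: take `C#[C:9]/[N:3]=[C:4](/C)[O:2]C>>C#[C:9][O:2]C.C[C:4]#[N:3]`. How high is the barrier, and where does the transition state lie between the two sides? The convention is fixed: what follows is electronic energy at B3LYP-D3/TZVP in the gas phase wherever nothing else is named, with each barrier counted from the reactant as the data set optimised it on its own. Bond orders and charges are ours, at B3LYP-D3(BJ)/def2-SVP on the geometries of the RGD1 data set; the energies are that set's own, at B3LYP-D3/TZVP; the set assigned the saddle point to this reaction with a trained classifier, and it reports no path followed from it at a DFT level.

I read the structures before anything else. The reactant is one molecule, `C#[C:9]/[N:3]=[C:4](/C)[O:2]C`. N3 carries the alkynyl carbon C9 and is doubly bonded to C4. C4 carries a methyl group and the methoxy oxygen O2. On the product side I have two molecules, `C#[C:9][O:2]C` and `C[C:4]#[N:3]`. So I list the changes. O2-C9 forms. N3-C9 breaks. C4-O2 breaks. In the drawn structures C4 and N3 share a double bond in the reactant and a triple bond in the nitrile. The reacting atoms are C9, N3, C4 and O2, so the transition state is a ring of four atoms. That much I commit to.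

How high is the barrier? The forecaster reasoned that a four-membered ring with two bonds breaking and one forming should be costly. It reasoned that an alkynyl carbon should migrate with some ease, because its in-plane pi system could take up density from the oxygen lone pair. It thought the two methyl groups would help as well, so the cost was expected to stay within reach. The calculation gives a barrier of 85.7 kcal/mol in electronic energy at B3LYP-D3/TZVP in the gas phase (above the reactant as the data set optimised it on its own). On the barrier: the blind forecast of 38.0 kcal/mol for the barrier in electronic energy at B3LYP-D3/TZVP in the gas phase (above the reactant as the data set optimised it on its own) lies 47.7 kcal/mol under the calculated value.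

What of the two sides? The calculation gives a reaction energy in electronic energy at B3LYP-D3/TZVP in the gas phase (between the molecules of the two sides, each as the data set optimised it on its own) that comes to 17.4 kcal/mol. For the way back it gives a reverse barrier in electronic energy at B3LYP-D3/TZVP in the gas phase (above the separate products, each as the data set optimised it on its own) that comes to 68.3 kcal/mol.

Now the geometry of the ring. The forecaster expected the forming bond to oxygen and the breaking bond to oxygen to be both stretched and close to each other in length. It reasoned that the breaking one should be the shorter of the two, because nitrile formation was expected to be less advanced than the transfer of oxygen. The saddle point of the calculation shows lengths of 1.61 Å for O2-C9 and 1.43 Å for N3-C9 and 1.97 Å for C4-O2 at the transition state. The guess that C4-O2 would be shorter than O2-C9 does not hold, and their lengths lie further apart than forecast. On the forming bond: the forecast of 1.95 Å for O2-C9 is 0.34 Å longer than the calculated value. On the breaking bond to oxygen: the forecast of 1.85 Å for C4-O2 is 0.12 Å shorter than the calculated value and counts as a hit.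

How far has each bond changed? I need a measure, and I fix it once: bond orders are Wiberg bond orders in the IAO basis and charges are IAO charges, at B3LYP-D3(BJ)/def2-SVP on the data set's geometries. The calculation finds O2-C9 with a bond order of 0.66 at the transition state, N3-C9 with a bond order of 0.97 and C4-O2 with a bond order of 0.35. The bond between C4 and N3 comes out as C4-N3 with a bond order of 2.18. In shares of change: O2-C9 has made 57% of its change in bond order, and C4-O2 has made 68% of its change in bond order. For the nitrogen-carbon bond that breaks: N3-C9 has made 21% of its change in bond order. Setting it beside the other two: at the transition state, N3-C9 is less advanced than O2-C9, and at the transition state, N3-C9 is less advanced than C4-O2.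

Where does charge sit in the ring? The calculation puts 0.32 e on C4 at the transition state and -0.39 e on O2. The other two ring atoms carry 0.12 e on C9 and -0.13 e on N3.

The last question is the position of the saddle point between the two sides. Over the ring, on average the three forming and breaking bonds stand at 49% of their change in bond order. By that measure the transition state is central.

Answer: a barrier of 85.7 kcal/mol in electronic energy at B3LYP-D3/TZVP in the gas phase (above the reactant as the data set optimised it on its own); a central transition state.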